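The bonds to be made are those of `[CH2:8]=[S+:9][O-:4].c1ccc(C[C:1]#[CH:3])nc1>>c1ccc(C[C:1]2=[CH:3][CH2:8][S:9][O:4]2)nc1`: C8-C3 and O4-C1. No bond is drawn as breaking outright, though C8-S9 drops to a single bond, and C3-C1, a triple bond on the left, stands as a double bond on the right.

In the smaller reactant, S9 carries the formal positive charge and O4 the formal negative one. C8 and O4 are the two ends of a three-atom chain, so they can close onto the two alkyne carbons, C8 onto C3 and O4 onto C1. C1 bears the methylene link to the pyridine ring, and C3 bears a hydrogen. The new ring of the product holds five atoms: C1, C3, C8, S9 and O4.

As drawn, from left to right, this step is a 1,3-dipolar cycloaddition of a sulfine (a thiocarbonyl oxide) to an alkyne.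

What does the saddle point look like? The calculation locates it at B3LYP-D3(BJ)/def2-SVP, along with the minima on both sides, and there the reacting atoms form a ring of five atoms. Every other level here is a single point on those structures.

How high is the barrier, and what does each level make of it? What follows is electronic energy at B3LYP-D3(BJ)/def2-SVP in the gas phase, with each barrier counted from the separated molecules, wherever nothing else is named. On that footing the step has an 8.8 kcal/mol barrier above the separated molecules, in electronic energy at B3LYP-D3(BJ)/def2-SVP in the gas phase. The first single point gives a 14.9 kcal/mol barrier above the separated molecules, in electronic energy at B3LYP/6-31G(d)//B3LYP-D3(BJ)/def2-SVP in the gas phase. The second gives a 13.2 kcal/mol barrier above the separated molecules, in electronic energy at M06-2X/6-31G(d)//B3LYP-D3(BJ)/def2-SVP in the gas phase. The third gives a 15.7 kcal/mol barrier above the separated molecules, in electronic energy at PBE0-D3(BJ)/def2-TZVP//B3LYP-D3(BJ)/def2-SVP in the gas phase.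

What separates the two sides of the step? The geometry's own level gives a reaction energy of -67.3 kcal/mol between the separate, relaxed molecules of the two sides, in electronic energy at B3LYP-D3(BJ)/def2-SVP in the gas phase. The first single point gives a reaction energy of -61.2 kcal/mol between the separate, relaxed molecules of the two sides, in electronic energy at B3LYP/6-31G(d)//B3LYP-D3(BJ)/def2-SVP in the gas phase. The second gives a reaction energy of -70.9 kcal/mol between the separate, relaxed molecules of the two sides, in electronic energy at M06-2X/6-31G(d)//B3LYP-D3(BJ)/def2-SVP in the gas phase. The third gives a reaction energy of -56.8 kcal/mol between the separate, relaxed molecules of the two sides, in electronic energy at PBE0-D3(BJ)/def2-TZVP//B3LYP-D3(BJ)/def2-SVP in the gas phase.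

How large is the shift in the barrier at each single point, taken in the same order? For the opening one, set against B3LYP-D3(BJ)/def2-SVP, B3LYP/6-31G(d)//B3LYP-D3(BJ)/def2-SVP raises the barrier, counted from the separated molecules, by 6.1 kcal/mol; both barriers are in electronic energy in the gas phase. Then, set against B3LYP-D3(BJ)/def2-SVP, M06-2X/6-31G(d)//B3LYP-D3(BJ)/def2-SVP raises the barrier, counted from the separated molecules, by 4.4 kcal/mol; both barriers are in electronic energy in the gas phase. And for the third, set against B3LYP-D3(BJ)/def2-SVP, PBE0-D3(BJ)/def2-TZVP//B3LYP-D3(BJ)/def2-SVP raises the barrier, counted from the separated molecules, by 6.9 kcal/mol; both barriers are in electronic energy in the gas phase. Outside that comparison, ωB97M-V/def2-TZVP, which benchmarks usually find more accurate, gives this step a barrier of 20.7 kcal/mol and a reaction energy of -53.5 kcal/mol on the same geometries.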